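Which bonds have to be made and broken to get from the left side to the right side of `C[S@@:4](=[N:6]S(=O)(=O)C(F)F)[C:2](C)(C)[CH3:8]>>C[S:4][NH:6]S(=O)(=O)C(F)F.C[C:2](C)=[CH2:8]`, and how high is the barrier of this step?

As drawn, from left to right, this step is a syn elimination of a sulfilimine over five centres, the nitrogen taking the beta hydrogen, giving an alkene and a sulfenamide.

Let us take the bonds one at a time. One bond has to be made, H8-N6, and two have to be broken, H8-C8 and C2-S4. The reactant is a single molecule built around the sulfur S4. Three groups stand on S4: a methyl group, a tert-butyl group bonded through its quaternary carbon C2, and the nitrogen N6, which is drawn with a double bond to S4. N6 bears a sulfonyl group, and the sulfur of that group carries a difluoromethyl group. C8 is one of the three methyl carbons of the tert-butyl group, and H8 is one of the hydrogens on C8. The two molecules on the right are new in these respects: C8-C2 rises to a double bond in the alkene, which has C8 as its methylene end, while in the sulfenamide S4 is singly bonded to N6, and N6 now bears the former H8.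

Electronic energies in the gas phase, barriers from the reactant at its lowest located minimum; both levels on geometries from B3LYP-D3(BJ)/def2-SVP. This step's barrier reads 19.2 kcal/mol at B3LYP/def2-SVP and 19.9 kcal/mol at B3LYP-D3(BJ)/def2-SVP, a move by +0.7 kcal/mol. The median move among 95 steps of its class computed alike is 0.0 kcal/mol; the middle eight tenths reach from -0.8 kcal/mol to +0.8 kcal/mol: this step lies inside that span. The class's median move, 0.0 kcal/mol, is slight, and the allowance is what counts; what carries over to a next step computed alike is the barrier at B3LYP/def2-SVP plus the class's median, with an allowance of 0.8 kcal/mol, as an estimate of the barrier at B3LYP-D3(BJ)/def2-SVP: eight of ten or more of the counted steps lay inside. Left as they are, this step's two barriers are 0.7 kcal/mol apart; the class's median added gives a sum of 19.2 kcal/mol, 0.7 kcal/mol away: within the allowance. The 95 steps counted include this step. B3LYP-D3(BJ)/def2-SVP puts this step's barrier too low: on the same geometries ωB97M-V/def2-TZVP gives 32.9 kcal/mol.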